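Look first at what sits on the reacting carbons. The diene is `[CH2:5]=[CH:6][C:3](=[CH2:2])Cl`, a chain of four carbons with a chlorine on the inner carbon C3. Next to C3 lies the methylene end C2, and the other inner carbon, C6, carries only hydrogen and leads to the methylene end C5. The other molecule is `O=C1CC[CH:1]=[C:8]1Br`, a ketone in a five-membered ring. Its ring double bond runs between C8 and C1. C8 carries the bromine and is bonded directly to the ketone carbon, while C1 carries one hydrogen and is bonded to a ring methylene.

With the labels in place, one way of joining them reads `Cl[C:3]([CH:6]=[CH2:5])=[CH2:2].O=C1CC[CH:1]=[C:8]1Br>>O=C1CC[C@H:1]2[CH2:2][C:3](Cl)=[CH:6][CH2:5][C@@:8]12Br`. Here C5 bonds to C8 and C2 bonds to C1, and the product is `O=C1CC[C@H:1]2[CH2:2][C:3](Cl)=[CH:6][CH2:5][C@@:8]12Br`. That is the para connection. Swap the ends and C5 bonds to C1 while C2 bonds to C8. That is the meta connection, with the product `O=C1CC[C@H:1]2[CH2:5][CH:6]=[C:3](Cl)[CH2:2][C@@:8]12Br`. Either way two bonds form, and the reacting atoms make a ring of six atoms at the transition state. C6-C3 rises to a double bond, while C5-C6, C3-C2 and the ring bond between C8 and C1 each drop to a single bond. Each connection comes in an endo and an exo form. That makes four paths from the same two molecules: endo para, exo para, endo meta and exo meta.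

Can the drawings alone sort them? The forecaster reasoned that the chlorine on C3 would make C2 the more nucleophilic end of the diene. The forecaster reasoned that C1 would be the more electrophilic end of the ring double bond. The para paths should then pair the strongest sites, C2 with C1. The forecaster argued that the meta paths would also be penalised for forcing C2 onto the heavily substituted carbon C8. Para should sit clearly below meta. The forecaster thought that the ketone would interact favourably with the diene in the endo arrangement. Endo should then lie below exo for each connection, by a smaller margin than the split between para and meta. The forecaster expected that the barriers would rise in the order endo para, exo para, endo meta, exo meta.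

The level is ωB97M-V/def2-TZVP//B3LYP-D3(BJ)/def2-SVP in the gas phase and the energies are given in electronic energy, unless something else is named; a barrier is counted from the separated molecules. For the order of the four paths: the blind forecast that the barriers would rise in the order the endo para path, the exo para path, the endo meta path and the exo meta path does not hold: in rising order of the barrier in electronic energy above the separated molecules at ωB97M-V/def2-TZVP//B3LYP-D3(BJ)/def2-SVP in the gas phase: the endo para path, 19.1 kcal/mol, and the endo meta path, 19.8 kcal/mol, about the same; the exo para path, 21.5 kcal/mol; the exo meta path, 22.7 kcal/mol.

What do the transition states look like? Bond orders are Wiberg bond orders in the IAO basis, at B3LYP-D3(BJ)/def2-SVP. Start with the endo para path. C5-C8 has covered 22% of the way to its product bond order at the transition state of the endo para path, and C2-C1 has covered 50% of the way to its product bond order. The two forming bonds have made 36% of their change in bond order on average. This structure has a synchronicity of 0.61 at the transition state of the endo para path.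

The exo meta path joins C5 to C1 and C2 to C8. C5-C1 has covered 44% of the way to its product bond order at the transition state of the exo meta path, and C2-C8 has covered 27% of the way to its product bond order. The two forming bonds have made 36% of their change in bond order on average. This saddle point has a synchronicity of 0.76 at the transition state of the exo meta path.

The exo para path makes the same two bonds as the endo para path. C5-C8 has covered 23% of the way to its product bond order at the transition state of the exo para path, and C2-C1 has covered 48% of the way to its product bond order. The two forming bonds have made 35% of their change in bond order on average. Its structure has a synchronicity of 0.66 at the transition state of the exo para path.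

The endo meta path shares its two new bonds with the exo meta path. C5-C1 has covered 47% of the way to its product bond order at the transition state of the endo meta path, and C2-C8 has covered 25% of the way to its product bond order. The two forming bonds have made 36% of their change in bond order on average. The structure has a synchronicity of 0.69 at the transition state of the endo meta path.

How do the four compare in height? The barrier in electronic energy above the separated molecules at ωB97M-V/def2-TZVP//B3LYP-D3(BJ)/def2-SVP in the gas phase of the endo meta path and that of the endo para path lie 0.7 kcal/mol apart, which counts as about the same. The endo para path and the endo meta path lie too close to name a winner. The barrier in electronic energy above the separated molecules at ωB97M-V/def2-TZVP//B3LYP-D3(BJ)/def2-SVP in the gas phase of the exo para path lies 2.4 kcal/mol above that of the endo para path. The barrier in electronic energy above the separated molecules at ωB97M-V/def2-TZVP//B3LYP-D3(BJ)/def2-SVP in the gas phase of the exo meta path lies 3.6 kcal/mol above that of the endo para path. The whole series spans a range of 3.6 kcal/mol between the lowest and the highest value of the barrier in electronic energy above the separated molecules at ωB97M-V/def2-TZVP//B3LYP-D3(BJ)/def2-SVP in the gas phase in the series.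

Where along the reaction do the saddle points stand? The transition state is early in all four paths. Bond by bond, C2-C1 is further along than C5-C8 at the transition state of the endo para path. Among the other paths, at the transition state of the endo meta path, C2-C8 is less advanced than C5-C1, and at the transition state of the exo para path, C2-C1 is further along than C5-C8.

Now the products. In rising order of the reaction energy in electronic energy between the separate, relaxed molecules of the two sides at ωB97M-V/def2-TZVP//B3LYP-D3(BJ)/def2-SVP in the gas phase: the endo para path, -45.4 kcal/mol, and the exo para path, -45.4 kcal/mol, and the endo meta path, -45.0 kcal/mol, and the exo meta path, -45.0 kcal/mol, about the same.

One final check is the method that built the geometries. It has a barrier on the endo para path of 11.4 kcal/mol in electronic energy above the separated molecules at B3LYP-D3(BJ)/def2-SVP in the gas phase. It also has a barrier on the exo meta path of 16.0 kcal/mol in electronic energy above the separated molecules at B3LYP-D3(BJ)/def2-SVP in the gas phase. Then comes a barrier on the exo para path of 14.7 kcal/mol in electronic energy above the separated molecules at B3LYP-D3(BJ)/def2-SVP in the gas phase. Next comes a barrier on the endo meta path of 12.1 kcal/mol in electronic energy above the separated molecules at B3LYP-D3(BJ)/def2-SVP in the gas phase.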